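`C[C@@H:8](C(=O)C(F)(F)F)[c:5]1[n:9][o:6][c:7](=O)[o:2]1>>C[C@@H:8](C(=O)C(F)(F)F)[N:9]=[C:5]=[O:2].O=[C:7]=[O:6]`

`COC(=O)c1ccc([C@H:8](C)[c:5]2[n:9][o:6][c:7](=O)[o:2]2)cc1>>COC(=O)c1ccc([C@H:8](C)[N:9]=[C:5]=[O:2])cc1.O=[C:7]=[O:6]`

The two reactions shown share their class: either one, taken from left to right as drawn, is a loss of carbon dioxide from a dioxazolone to an isocyanate (the Lossen type).

The trifluoroacetyl member and the 4-(methoxycarbonyl)phenyl member have the same working end. On the left-hand side of each stands one molecule, built on a five-membered dioxazolone ring. Its ring atoms are C5, N9, O6, C7 and O2; C7 carries a carbonyl oxygen outside the ring, and C5 carries the side chain through C8. C8 also holds a methyl group and a hydrogen. On the right-hand side of each stand two molecules: carbon dioxide, made of C7 with O6 and the carbonyl oxygen, and an isocyanate, with N9, C5 and O2 in a row and N9 attached to C8. Now the bonds, which are the same in both members. C8-N9 is the new bond on the right-hand side. C8-C5, N9-O6 and C7-O2 are lost. C5-O2 rises to a double bond, and O6-C7 rises to a double bond. The one thing that differs is the remaining group on C8: in the trifluoroacetyl member a trifluoroacetyl group, joined through its carbonyl carbon, and in the 4-(methoxycarbonyl)phenyl member a phenyl ring bearing a methoxycarbonyl group opposite C8. In each member the group is on C8 on both sides, directly on an atom whose bonds change.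

Reaction energies are ranked with their signs, the more negative being the lower, and not ranked at 1.0 kcal/mol or less apart; neither the level nor the medium changes: each number is a reaction energy at B3LYP-D3(BJ)/def2-SVP in the gas phase; the same structures, optimised at B3LYP-D3(BJ)/def2-SVP, are used for both kinds of energy, and the harmonic frequencies come from that level; one definition serves both members: right-hand side less left-hand side, taken between the separate, relaxed molecules of the two sides; in the free energies the temperature is 298.15 K and each molecule is an ideal gas at 1 atm; where one molecule becomes two, vibration is traded for the free motion of a further molecule, and the entropy so gained puts the reaction energy in free energy below the electronic one.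

Taken in electronic energy, the reaction energy is -42.6 kcal/mol in the trifluoroacetyl member's case and -40.0 kcal/mol in the 4-(methoxycarbonyl)phenyl member's; the trifluoroacetyl member's reaction energy is the lower of the two, by 2.6 kcal/mol.

The trifluoroacetyl member's reaction energy in free energy amounts to -56.3 kcal/mol, the 4-(methoxycarbonyl)phenyl member's to -54.4 kcal/mol; the difference comes to 1.9 kcal/mol, and the lower value belongs to the trifluoroacetyl member.

The difference, the 4-(methoxycarbonyl)phenyl member's reaction energy less the trifluoroacetyl member's, is itself a reaction energy: that of a formal exchange, the 4-(methoxycarbonyl)phenyl member's reaction run forwards and the trifluoroacetyl member's run backwards.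

The step from electronic energy to free energy changes the reaction energy of the trifluoroacetyl member by -13.7 kcal/mol and that of the 4-(methoxycarbonyl)phenyl member by -14.4 kcal/mol: the difference goes from +2.6 kcal/mol to +1.9 kcal/mol, a change of 0.7 kcal/mol.

For 269 counted pairs from 190 reactions of the class, by size, reaction energies shift by 14.1 kcal/mol in the median and differences change by 0.3 kcal/mol; eight in ten differences change by no more than 0.6 kcal/mol; ranking is possible in electronic energy for 104 pairs: in free energy the ranking comes out the same in 93, opposite in none, too close to call in 11; this pair was itself counted for the class.

If a pair is a new one of this class, take the difference in free energy to be its value in electronic energy: within 0.6 kcal/mol of that value eight times out of ten; of the 104 ranked pairs the ranking survives in 93; for a single reaction energy the median shift is 14.1 kcal/mol: at least twice a difference's 0.3 kcal/mol; the accuracy of the harmonic treatment is not what these counts test.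

Held against that rule, this pair's difference changes by 0.7 kcal/mol, outside the rule's 0.6 kcal/mol; in electronic energy as in free energy, the lower reaction energy belongs to the trifluoroacetyl member.

How often such an estimate holds was counted on some computed cases of the class; for further cases it may hold less often.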